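The question is how high the barrier of the step `[CH2:7]=[O+:4][O-:6].CC(=O)O[C:1]1=[CH:9]CCC1>>CC(=O)O[C@:1]12CCC[C@H:9]1[O:6][O:4][CH2:7]2` stands and what its transition state looks like. The forecaster thought that C7 should be the electrophilic carbon of the dipole and that the terminal oxygen O6 should be its nucleophilic end. The step drawn here, read from left to right, is a 1,3-dipolar cycloaddition of a carbonyl oxide to an alkene. The ring that holds the reacting double bond sits under the dipole's middle atom, and the group on that ring's reacting carbon points away from that atom. Partner A is `[CH2:7]=[O+:4][O-:6]`, which bears O4, O6 and C7, and partner B is `CC(=O)O[C:1]1=[CH:9]CCC1`, which bears C1 and C9.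

Partner B should be electron-rich, C9 should be its nucleophilic carbon, and C1 should tolerate positive charge. The forecaster reasoned that joining C7 to C1 and O6 to C9 would bring the nucleophilic end of the dipole onto the nucleophilic end of the alkene. That mismatched pairing was expected to cost energy, but the high reactivity of partner A should still keep the barrier down. A highly exothermic addition of so reactive a dipole should pass through an early transition state. The forecaster expected C7-C1 to stay the longer of the two distances there because C1 would carry the ester oxygen and become a quaternary centre. O6 should come closer to the methine carbon C9, and both distances should stay long.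

The geometry of the saddle point comes first. The optimised structure has a C7-C1 distance of 2.43 Å at the transition state; the forecast of 2.30 Å for C7-C1 came out 0.13 Å too short, which counts as a hit. The other forming bond shows an O6-C9 distance of 2.37 Å, and the forecast of 2.20 Å for O6-C9 came out 0.17 Å too short. In the closed ring the calculation places a C7-C1 distance of 1.54 Å at the product end of the path and an O6-C9 distance of 1.42 Å.

How far have the bonds come at the saddle point? Here by bond order is meant the Wiberg bond order in the IAO basis, by charge the IAO charge, at B3LYP-D3(BJ)/def2-SVP. The new bonds stand at a C7-C1 bond order of 0.21 at the transition state and an O6-C9 bond order of 0.20. Among the bonds already present, the same structure holds a C7-O4 bond order of 1.42 and a C1-C9 bond order of 1.59. The two forming bonds have made 20% of their change in bond order on average. The blind forecast that the transition state would be early holds: the transition state is early. Between the two forming bonds, C7-C1 and O6-C9 are about equally far along at the transition state, with a synchronicity of 0.95 at the transition state. Along the path the bonds change in one stage.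

The frontier orbitals of the separate partners are the next point. The gap from the HOMO of partner B to the LUMO of partner A at B3LYP-D3(BJ)/def2-SVP, 3.9 eV, is smaller than the gap from the HOMO of partner A to the LUMO of partner B at B3LYP-D3(BJ)/def2-SVP, 6.5 eV. Between the partners at the saddle point, partner B has given up 0.08 e of charge at the transition state.

The energies remain, and for them the level is ωB97M-V/def2-TZVP//B3LYP-D3(BJ)/def2-SVP in the gas phase and the energies are given in electronic energy, unless something else is named; a barrier is counted from the complex of the two partners. The electronic distortion energy of partner A at B3LYP-D3(BJ)/def2-SVP in the gas phase, 4.0 kcal/mol, and that of partner B, 4.3 kcal/mol, are about the same. Against that distortion stands an electronic interaction energy of -15.6 kcal/mol between the two distorted partners at the transition state at B3LYP-D3(BJ)/def2-SVP in the gas phase. Across the whole path the calculation yields a reaction energy of -66.6 kcal/mol in electronic energy between the minima at the two ends of the path at ωB97M-V/def2-TZVP//B3LYP-D3(BJ)/def2-SVP in the gas phase. The height of the barrier is the final item. On the geometries optimised at B3LYP-D3(BJ)/def2-SVP, the saddle point's and those of the minima on both sides, the barrier in electronic energy above the complex of the two partners in the gas phase comes to 2.9 kcal/mol at B3LYP-D3(BJ)/def2-SVP, 4.5 kcal/mol at M06-2X/6-31G(d), 5.0 kcal/mol at ωB97X-D/def2-SVP, 6.9 kcal/mol at ωB97X-D/def2-TZVP and 5.4 kcal/mol at ωB97M-V/def2-TZVP. The blind forecast of 10.0 kcal/mol for the barrier in electronic energy above the complex of the two partners at ωB97M-V/def2-TZVP//B3LYP-D3(BJ)/def2-SVP in the gas phase came out 4.6 kcal/mol too high.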